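The bonds to be made and broken go by the atom labels in this reaction: `[CH:6]#[N+:1][NH-:5].CC(=O)O[CH:4]=[CH2:2]>>CC(=O)O[C@@H:4]1[NH:5][N:1]=[CH:6][CH2:2]1`. The step drawn here, read from left to right, is a 1,3-dipolar cycloaddition of a nitrile imine to an alkene.

Two bonds have to be made, C6-C2 and N5-C4, and no pair of bonded atoms comes apart. The nitrile imine is `[CH:6]#[N+:1][NH-:5]`, a chain of three heavy atoms. C6 carries one hydrogen and is triply bonded to N1. N1 carries the formal positive charge. N5 is joined to N1 by a single bond and carries one hydrogen and the formal negative charge. The alkene is vinyl acetate, `CC(=O)O[CH:4]=[CH2:2]`. Its C2 is a methylene end with two hydrogens. Its C4 carries one hydrogen and the oxygen of the acetate group, and that oxygen leads on to a carbonyl carbon with a methyl group on it. None of the bonds in the acetate group is on the list of those that change.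

So the carbon end of the chain, C6, is joined to the methylene end, C2, and the nitrogen end of the chain, N5, is joined to C4, the carbon that carries the oxygen. C2-C4 drops to a single bond. C6-N1 drops to a double bond. N1-N5 is drawn as a single bond on both sides of the arrow. At the saddle point, the reacting atoms form a ring of five atoms.

The product, `CC(=O)O[C@@H:4]1[NH:5][N:1]=[CH:6][CH2:2]1`, is new in its five-membered ring, closed by C6-C2 and N5-C4, and the formal charges are gone. C4 is now a drawn stereocentre bearing the acetate group and one hydrogen, and C2 is a ring methylene.

On geometries from B3LYP-D3(BJ)/def2-SVP throughout: electronic energies in the gas phase, with barriers from the separated molecules. This step's barrier is 8.8 kcal/mol at M06-2X/def2-TZVP and 7.8 kcal/mol at ωB97M-V/def2-TZVP: it moves by -1.0 kcal/mol. Over 173 steps of the class, computed alike, that change has a median of -1.2 kcal/mol; its middle eight tenths run from -1.7 kcal/mol to -0.7 kcal/mol: this step lies inside that span. The barrier at M06-2X/def2-TZVP with the class's median added came within 0.5 kcal/mol of the barrier at ωB97M-V/def2-TZVP in eight of ten or more of these steps: allow for as much on a next step of the class. This step's own sum, 7.6 kcal/mol, misses its barrier at ωB97M-V/def2-TZVP by 0.2 kcal/mol: within the allowance; without the median added the miss is 1.0 kcal/mol; this step is itself among the 173 steps counted.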